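Which bonds change in `CC(=O)N(C)c1cccc(-[c:2]2[n:7][s:6][c:9](=O)[o:5]2)c1>>CC(=O)N(C)c1cccc([C:2]#[N+:7][S-:6])c1.O=[C:9]=[O:5]`, and where does the barrier of this step stand among the steps of its class?

As drawn, C2 bears an aryl ring, and on that ring, meta to C2, stands an amide nitrogen that carries a methyl group and an acetyl group. C2 is also bonded to O5 and N7 within a second ring. C9, the other carbon of that ring, bears an exocyclic carbonyl oxygen and is bonded to O5 and S6. The nitrogen N7 is bonded to the sulfur S6, so the five atoms C2, N7, S6, C9 and O5 close a five-membered ring.

As drawn, from left to right, this step is a loss of carbon dioxide from a 1,3,4-oxathiazol-2-one to a nitrile sulfide.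

One neutral molecule stands on the left and two stand on the right. Two ring bonds break: C2-O5, between the aryl-bearing carbon and the ring oxygen, and S6-C9, between the sulfur and the carbonyl carbon. These two breaks divide the ring into two fragments, one of C2, N7 and S6, the other of C9, O5 and the exocyclic oxygen. C2-N7, a double bond in the Kekulé form of the ring, becomes a triple bond. C9-O5 rises to a double bond, which gives C9 two double bonds to oxygen. In the larger product, C2 bears the aryl ring and the triple bond, N7 carries a formal positive charge, and S6 is a terminal atom with a formal negative charge. The aryl ring and the amide group are drawn alike on both sides.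

Barriers from the reactant at its lowest located minimum, in electronic energy, in the gas phase, on geometries optimised at B3LYP-D3(BJ)/def2-SVP.

40.2 kcal/mol at M06-2X/def2-TZVP, 41.3 kcal/mol at ωB97M-V/def2-TZVP: this step's barrier moves by +1.1 kcal/mol between the two.

Its class, 170 steps computed alike, has a median of +1.1 kcal/mol for that change, with eight of ten from +0.7 kcal/mol to +1.2 kcal/mol: this step lies inside that span.

A next step of this class computed alike: its barrier at M06-2X/def2-TZVP plus the class's median, give or take 0.4 kcal/mol, is what to expect at ωB97M-V/def2-TZVP: it held in eight of ten or more of these steps.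

On this step itself 40.2 kcal/mol with the median added gives 41.3 kcal/mol, 0.0 kcal/mol from the 41.3 kcal/mol at ωB97M-V/def2-TZVP: within that allowance; taken as it is, the barrier at M06-2X/def2-TZVP misses that at ωB97M-V/def2-TZVP by 1.1 kcal/mol; this step is itself among the 170 steps counted.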